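Which bonds change in the step `CCOC(=O)C[C:3](C)([CH3:6])[O:7][C:4](SC)=[S:2]>>CCOC(=O)C[C:3](C)=[CH2:6].CS[C:4](=[O:7])[SH:2]`, in what sequence, and how high is its barrier?

C3 carries a methyl group, the methyl carbon C6 with its hydrogen H6, a methylene that leads to the ethyl ester group, and the oxygen O7. O7 links C3 to C4, and C4 bears the thiocarbonyl sulfur S2 and a methylthio group. The step drawn here, read from left to right, is a Chugaev elimination. H6-S2 forms, and H6-C6 and C3-O7 break. C6-C3 rises to a double bond, O7-C4 rises to a double bond, and C4-S2 drops to a single bond. At the transition state the reacting atoms form a ring of six atoms, namely H6, C6, C3, O7, C4 and S2.

The forecaster reasoned that all these changes would pass through one saddle point, so the path should run in one stage. The forecaster reasoned that the tertiary centre C3 would stabilise a partial positive charge as C3-O7 stretched. It argued that exchanging the carbon-sulfur double bond for a carbon-oxygen double bond would encourage C3-O7 to loosen early. C3-O7 should then change before H6-S2, with the hydrogen transfer completing on the descent. The forecaster judged that bond breaking and making would balance in the ring, so the transition state should lie midway along the path. The forecaster thought that the tertiary centre would ease the elimination, but that breaking the carbon-oxygen bond unaided would still cost energy.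

Turn now to the path. What follows is electronic energy at B3LYP-D3(BJ)/def2-SVP in the gas phase, with each barrier counted from the minimum at the reactant end of the path, wherever nothing else is named. Bond orders are Wiberg bond orders in the IAO basis. The bonds to watch are H6-S2, H6-C6 and C3-O7: once 4% of the stretch of the path in which the bonds change lies behind, the electronic energy at B3LYP-D3(BJ)/def2-SVP in the gas phase has come to 8.6 kcal/mol above the minimum at the reactant end of the path; H6-S2 measures 2.28 Å (bond order 0.05), H6-C6 measures 1.09 Å (0.90), C3-O7 measures 1.58 Å (0.77).

Where does the transition state lie? The transition state is reached at 60% of the stretch of the path in which the bonds change. The blind forecast that the transition state would be central holds: at the transition state the three forming and breaking bonds stand, on average, at 45% of their change in bond order; under 40% counts as early and over 60% as late, so it is central; the per cent of the stretch measures something else, the place on the way.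

Do the bonds change together or one after the other? The blind forecast that C3-O7 would change before H6-S2 along the path holds: along the path H6-S2 lags behind C3-O7. C3-O7 is half changed at 40% of the stretch of the path in which the bonds change, and H6-S2 is half changed at 73% of that stretch. For H6-C6, H6-C6 is half changed at 71% of that stretch. Along the path C3-O7 changes before H6-C6. Along the path H6-C6 and H6-S2 change together. The blind forecast that the path would run in one stage holds: along the path the bonds change in one stage.

The atom to look at next is H6: once 75% of the stretch of the path in which the bonds change lies behind, the electronic energy at B3LYP-D3(BJ)/def2-SVP in the gas phase has come to 19.3 kcal/mol above the minimum at the reactant end of the path; H6-S2 measures 1.64 Å (bond order 0.54), H6-C6 measures 1.43 Å (0.38), C3-O7 measures 2.33 Å (0.08). The path goes on beyond the point at 75% of that stretch: the energy there is still 17.5 kcal/mol above the minimum at the product end of the path. The calculation gives a reaction energy of 1.8 kcal/mol between the minima at the two ends of the path, in electronic energy at B3LYP-D3(BJ)/def2-SVP in the gas phase.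

How high is the barrier? The calculation finds a barrier that comes to 28.1 kcal/mol above the minimum at the reactant end of the path, in electronic energy at ωB97M-V/def2-TZVP//B3LYP-D3(BJ)/def2-SVP in the gas phase. The path itself carries a barrier that comes to 21.3 kcal/mol above the minimum at the reactant end of the path, in electronic energy at B3LYP-D3(BJ)/def2-SVP in the gas phase. The blind forecast of 33.0 kcal/mol for the barrier in electronic energy above the minimum at the reactant end of the path at B3LYP-D3(BJ)/def2-SVP in the gas phase turned out 11.7 kcal/mol too high.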